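`C[N+:6](C)([O-:9])[CH2:8][C:7]#[C:4]C1CCCC1>>C[N:6](C)[O:9][C:4](C1CCCC1)=[C:7]=[CH2:8]`

`C[N+:6](C)([O-:9])[CH2:8][C:7]#[C:4]C1OCCO1>>C[N:6](C)[O:9][C:4](C1OCCO1)=[C:7]=[CH2:8]`

The two reactions shown share their class: either one, taken from left to right as drawn, is a [2,3] shift of propargylamine N-oxides to O-allenyl hydroxylamines.

The one change between the two structures is the group on C4: a cyclopentyl group in the cyclopentyl member, a 1,3-dioxolan-2-yl group in the 1,3-dioxolan-2-yl member. The cyclopentyl ring has five carbons. The dioxolane ring has three carbons and two oxygens, and it is attached through the carbon between its two oxygens.

The left-hand side of each reaction is an amine oxide. N6 carries two methyl groups and a formal positive charge, and O9 on N6 carries a formal negative charge. N6 is also bonded to the methylene carbon C8, and C8 to C7, one end of the triple bond C4-C7.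

The right-hand side of each reaction is a neutral allenyl hydroxylamine, with O9 on the allene carbon C4. Both members make the same bond changes. C4-O9 is the new bond, and C8-N6 is lost. C7-C8 rises to a double bond, and C4-C7, drawn triple on the left-hand side, is drawn double on the right-hand side.

On both sides of both reactions, the changed group stands directly on C4, an atom whose bonds change.

In the solvent model no structure is relaxed again: reactants and products stand as optimised in the gas phase; lower means more negative or less positive, and a lower member is named only where the two differ by more than 1.0 kcal/mol; neither the kind of energy nor the level changes: each number is an electronic reaction energy at B3LYP-D3(BJ)/def2-SVP; both reaction energies are defined alike: the difference between the reactant and the product, each at its lowest located minimum, with the left-hand side subtracted.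

The reaction energies in the gas phase are -19.8 kcal/mol (the cyclopentyl member) and -22.1 kcal/mol (the 1,3-dioxolan-2-yl member); the 1,3-dioxolan-2-yl member's reaction energy is the lower of the two, by 2.3 kcal/mol.

The cyclopentyl member has a reaction energy of -15.3 kcal/mol in a conductor-like polarizable continuum model of toluene, the 1,3-dioxolan-2-yl member one of -18.3 kcal/mol: a difference of 3.0 kcal/mol, and the 1,3-dioxolan-2-yl member lies lower.

On paper, the 1,3-dioxolan-2-yl member's reaction forwards and the cyclopentyl member's backwards add up to an exchange, whose energy is the 1,3-dioxolan-2-yl member's reaction energy less the cyclopentyl member's.

Putting the conductor-like model of toluene in place of the gas phase shifts the cyclopentyl member's reaction energy by +4.5 kcal/mol and the 1,3-dioxolan-2-yl member's by +3.8 kcal/mol; the difference reads -2.3 kcal/mol in the gas phase and -3.0 kcal/mol in the conductor-like model of toluene and so changes by 0.7 kcal/mol.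

Within the class (46 counted pairs from 36 reactions), 0.2 kcal/mol is the median size of a difference's change, 3.6 kcal/mol that of a reaction energy's shift; in eight pairs out of ten the change is 0.5 kcal/mol or less; for the 25 pairs that can be ranked in the gas phase, the ranking in the conductor-like model of toluene is the same in 23, reversed in none and too close to call in 2; the pairs counted for the class include this pair.

Looking ahead to the next pair of this class, take the difference in the conductor-like model of toluene to be its value in the gas phase: within 0.5 kcal/mol of that value eight times out of ten; the lower member stays the lower in 23 of 25 pairs that can be ranked; single reaction energies are shifted at least twice as much, 3.6 kcal/mol against 0.2 kcal/mol in the median; the counts compare one setting with the other and give no verdict on the continuum model.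

This pair's own difference changes by 0.7 kcal/mol between the two settings, outside the rule's 0.5 kcal/mol; and the 1,3-dioxolan-2-yl member keeps the lower reaction energy from the gas phase to the conductor-like model of toluene.

How often such an estimate holds was counted on some computed cases of the class; for further cases it may hold less often.

B3LYP-D3(BJ)/def2-SVP puts the gas-phase reaction energies too low: on the same geometries ωB97M-V/def2-TZVP gives -13.4 kcal/mol for the cyclopentyl member and -16.6 kcal/mol for the 1,3-dioxolan-2-yl member.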